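`F[C:2][F:5].FC(F)(F)OC[C:9]#[CH:6]`

Two fluorine atoms sit on C2 and nothing else does: that carbon has just two neighbours, F5 and an unlabelled fluorine. This molecule is difluorocarbene, drawn with no formal charge on any atom. Its partner is a terminal alkyne with an ether in the side chain. At the open end of the triple bond, C6 bears a single hydrogen. At the other end, C9 bears a methylene group, the methylene is joined to an oxygen, and that oxygen carries a trifluoromethyl group. The oxygen stands two bonds away from C9, and the carbon of the trifluoromethyl group stands three bonds away. The two ends of the triple bond therefore carry different groups, while the two substituents on C2 are both fluorine. The reaction as drawn is `F[C:2][F:5].FC(F)(F)OC[C:9]#[CH:6]>>FC(F)(F)OC[C:9]1=[CH:6][C@:2]1(F)[F:5]`. The step drawn here, read from left to right, is an addition of a singlet carbene to an alkyne (a cyclopropene forms).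

Two bonds form, C2-C6 and C2-C9, and both of them end on the carbene carbon. C6-C9, a triple bond as drawn, drops to a double bond. No atom leaves and no hydrogen moves, and every atom of both molecules is found in the product. The side chain on C9 is drawn the same on both sides of the arrow. What is new in the product is a three-membered ring of C2, C6 and C9, with the double bond inside the ring: C2 now bears two fluorines and two ring bonds, C6 its hydrogen and one double bond, and C9 the side chain.

Counted from the separated molecules; in this class two molecules meet at the saddle point; all at B3LYP-D3(BJ)/def2-SVP, geometries and harmonic frequencies too, as ideal gases at 298.15 K and 1 atm each. Added here are the changes in zero-point energy and thermal enthalpy and the entropy term, which is minus the temperature times the change in entropy. In electronic energy 3.0 kcal/mol, in free energy 15.0 kcal/mol: this reaction's correction comes to +12.0 kcal/mol. The entropy term alone comes to +11.5 kcal/mol: at the saddle point two molecules move as one unit, and free motion has turned into vibration. 35 reactions of the class are counted: their median correction is +11.8 kcal/mol, and four of five run from +10.7 kcal/mol to +12.3 kcal/mol; here it lies inside that range. What to try on a further reaction of the class: add 11.8 kcal/mol, allow a margin of 1.1 kcal/mol; at least four cases in five stayed inside that. Here: 3.0 kcal/mol plus 11.8 kcal/mol makes 14.8 kcal/mol, against 15.0 kcal/mol computed: 0.2 kcal/mol apart, inside the margin.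

How often such an estimate holds was counted on some computed cases of the class; for further cases it may hold less often.

B3LYP-D3(BJ)/def2-SVP puts this step's electronic barrier too low: on the same geometries ωB97M-V/def2-TZVP gives 11.1 kcal/mol.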